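`COC(OC)[C:5]1=[CH:1][C:9](=O)[C@H:6]1C>>COC(OC)/[C:5]([CH:1]=[C:9]=O)=[CH:6]/C`

`C[C@@H:6]1[C:9](=O)[CH:1]=[C:5]1c1c(F)c(F)c(F)c(F)c1F>>C/[CH:6]=[C:5](/c1c(F)c(F)c(F)c(F)c1F)[CH:1]=[C:9]=O`

As drawn, from left to right, either reaction is an electrocyclic ring opening of a cyclobutenone to a vinylketene.

The two structures differ in one group, the substituent on C5. The dimethoxymethyl member carries there a carbon with one hydrogen and two methoxy groups; the pentafluorophenyl member carries a benzene ring with five fluorine atoms, bound through its sixth ring carbon. The rest of the reactant is the same in both. It is a four-membered carbon ring, running C5, C1, C9, C6. C9 is the carbonyl carbon, C1 bears a hydrogen and is doubly bonded to C5, and C6 bears a methyl group and a hydrogen and is a stereocentre.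

In both members one bond breaks, C9-C6, and no bond forms. The ring opens at that point. C1-C5 drops to a single bond, C5-C6 rises to a double bond, and C9-C1 rises to a double bond, while C9 keeps its oxygen.

The changed group stands on C5, an atom that neither gains nor loses a bond to a neighbour. C5 is bonded directly to C6, one end of the breaking bond.

Each product is an open chain: a ketene unit of oxygen, C9 and C1, with C1 attached to C5, and C5 doubly bonded to C6, which carries the methyl group. The varied group remains on C5 in the product.

Every barrier below is an electronic energy at B3LYP-D3(BJ)/def2-SVP; gaps of 1.0 kcal/mol or less are left uncalled; no structure is optimised anew in the solvent model: the geometries are the gas-phase ones; for either member a barrier is the height above the reactant at its lowest located minimum. In the gas phase, the dimethoxymethyl member has a barrier of 28.5 kcal/mol and the pentafluorophenyl member one of 30.7 kcal/mol; the gap is 2.2 kcal/mol, and the lower barrier is the dimethoxymethyl member's. For the dimethoxymethyl member the barrier in a conductor-like polarizable continuum model of acetonitrile is 30.0 kcal/mol, for the pentafluorophenyl member it is 32.5 kcal/mol: the dimethoxymethyl member has the lower barrier, by 2.5 kcal/mol. Between the gas phase and the conductor-like model of acetonitrile the two barriers move by +1.5 kcal/mol (the dimethoxymethyl member) and +1.8 kcal/mol (the pentafluorophenyl member); the gap between the two, counted as the pentafluorophenyl member's barrier less the dimethoxymethyl member's, changes from +2.2 kcal/mol to +2.5 kcal/mol, by 0.3 kcal/mol. Over 350 counted pairs, made of 307 reactions of this class, a single barrier moves by a median of 1.4 kcal/mol, the gap of a pair by a median of 0.4 kcal/mol, signs left aside; eight of ten gaps stay within 0.7 kcal/mol; among the 237 pairs with a called gap in the gas phase the order is the same in the conductor-like model of acetonitrile for 213, the other way round for none and too close to call for 24; the count takes in this pair too. Where a further pair of the class comes in, the gap in the gas phase carries over to the conductor-like model of acetonitrile as it is, within 0.7 kcal/mol in eight cases of ten; the barriers themselves move at least twice as far: 1.4 kcal/mol in the median against 0.4 kcal/mol; these numbers leave aside how near the continuum model comes to the truth. With 0.3 kcal/mol, the move of this pair's gap lies within the allowance of 0.7 kcal/mol; the order of the two holds, with the dimethoxymethyl member the lower in the gas phase as in the conductor-like model of acetonitrile.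

How often such an estimate holds was counted on some computed cases of the class; for further cases it may hold less often.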